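`c1c(Cl)c(ccc1)[C@@H](C(=O)NC1CC(C1)(F)F)N(c1cc(F)ccc1)C(C[C@H:3]1[N:7]([CH2:4]CC1)[C:6]([O:5][CH3:2])=[O:1])=O`

I start at C6-N7, the bond that moves. `c1c(Cl)c(ccc1)[C@@H](C(=O)NC1CC(C1)(F)F)N(c1cc(F)ccc1)C(C[C@H:3]1[N:7]([CH2:4]CC1)[C:6]([O:5][CH3:2])=[O:1])=O` C6 carries O1 and the methoxy oxygen O5. N7 sits in the pyrrolidine ring, bonded to the ring carbons C3 and C4. What happens here is a turn about the bond from carbon to nitrogen of a carbamate. C3 also carries the side chain that leads to the amide and the aryl groups. Both energies and geometries were obtained with OrbMol v2, a neural network potential. I want to keep track of the carbonyl oxygen as the ring swings. The side of O1 is held by C4 before the turn and by C3 after the turn.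

The forecaster had a note on the starting form, the drawing and the kind of step, and no number. It reasoned that the nitrogen donated into the carbonyl and gave the axis partial double character, and that turning the ring away would break this overlap, pyramidalise the nitrogen and stretch the axis toward a plain single bond. It judged that the methoxy oxygen O5 competed with the nitrogen for the carbonyl, which placed the barrier below that of an ordinary amide. It took the dialkyl nitrogen as a good donor and thought the pyrrolidine ring added little strain at the saddle point. It saw the side chain on C3 crowding the planar forms and perhaps the twisted form too, yet it held the rotamers to be about level. It gave the remote aryl groups only weak contacts, perhaps enough to stabilise the folded minimum and lift the barrier marginally.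

Now I open the calculation. The measure is gas-phase electronic energy, from the first minimum. The turn passes over a saddle point 13.7 kcal/mol above the start. The path started from a single starting conformer. On the barrier the forecaster offered 15.5 kcal/mol, which is 1.8 kcal/mol too high. Where does the turn finish? The end lies at 0.4 kcal/mol against the start, which counts as level.

I go back to the bond I began with. Before the turn C6-N7 is 1.35 Å, at the transition state 1.42 Å, after the turn 1.35 Å. On the axis at the transition state the forecaster gave 1.44 Å, which is 0.02 Å too long. Next I track the ring atoms around that bond, with O1 as my reference. Before the turn the dihedral angle O1-C6-N7-C4 is about -5°, at the saddle point 64°, after the turn about 170°. The torsion angle O1-C6-N7-C3 moves from about 180° before the turn to -62° at the saddle and to about 5° after the turn. What does the nitrogen do on the way over? Before the turn the angle sum at N7 is 360°, at the saddle point about 335°, after the turn 358°. I picture the view along the carbonyl. At the saddle point both groups on N7 lean toward O1, one on each face of the carbonyl plane. How does the carbonyl bond respond? C6-O1 comes to 1.20 Å in the transition structure, against 1.22 Å before the turn and 1.21 Å after the turn. And how does the methoxy end sit? The tilt about O5-C6, counted from flat, moves from about 0° through about 0° at the saddle to about 5°.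

I keep in mind where these numbers come from. OrbMol v2 was trained to match ωB97M-V with def2-TZVPD. I also keep in mind that I hold a single path. Only one of the two paths over the top was calculated.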